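`FC(F)(F)c1cccc([C@@H:8]([CH:4]=[CH2:5])[O:7][C:1](C(Cl)(Cl)Cl)=[NH:6])c1`

Look at the six atoms that form the ring at the transition state: N6, C1, O7, C8, C4 and C5. Keep those labels in view while you read the step as drawn: `FC(F)(F)c1cccc([C@@H:8]([CH:4]=[CH2:5])[O:7][C:1](C(Cl)(Cl)Cl)=[NH:6])c1>>FC(F)(F)c1cccc(/[CH:8]=[CH:4]\[CH2:5][NH:6][C:1](C(Cl)(Cl)Cl)=[O:7])c1`. The step drawn here, read from left to right, is a [3,3]-sigmatropic rearrangement of an allylic imidate to an amide (the Overman type).

Now walk round the ring on the left-hand side with me. C8 carries the benzene ring with its trifluoromethyl group, and it is bonded to O7 and to C4. O7 is bonded to C1, which carries the trichloromethyl group and has a double bond to N6. C4 has a double bond to C5, a methylene end. Between N6 and C5 the reactant has no bond at all.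

Now read the right-hand side. N6-C5 forms and O7-C8 breaks. C1-O7 rises to a double bond. C8-C4 rises to a double bond too. N6-C1 drops to a single bond, and C4-C5 drops to a single bond. The trichloromethyl group stays on C1, and the benzene ring stays on C8. The new alkene lies between C8 and C4, and the new amide group holds C1, O7 and N6.

Two conventions before you follow the path: energies are given in electronic energy at B3LYP-D3(BJ)/def2-SVP in the gas phase, unless something else is named, and a barrier is counted from the minimum at the reactant end of the path. Bond orders are Wiberg bond orders in the IAO basis and charges are IAO charges.

Now watch N6-C5 and O7-C8 as you go along the path. At 25% of the stretch of the path in which the bonds change the electronic energy at B3LYP-D3(BJ)/def2-SVP in the gas phase is 25.9 kcal/mol above the minimum at the reactant end of the path, with N6-C5 at 2.49 Å (bond order 0.09), O7-C8 at 1.79 Å (0.58).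

Where does the transition state lie? The transition state lies at 43% of the stretch of the path in which the bonds change. At that saddle point the six atoms of the ring lie roughly as in the chair form of cyclohexane. How high is the climb? It comes out as a barrier of 28.6 kcal/mol in electronic energy above the minimum at the reactant end of the path at B3LYP-D3(BJ)/def2-SVP in the gas phase. Right beside it stands a barrier of 36.0 kcal/mol in electronic energy above the minimum at the reactant end of the path at ωB97M-V/def2-TZVP//B3LYP-D3(BJ)/def2-SVP in the gas phase.

How far have the bond changes come there? Judged by how far the bond changes have come at the transition state, 42% on average (under 40% early, over 60% late), the transition state is central; the per cent of the stretch says where it lies on the way, which is another measure. Which of the two bonds has come further at the transition state? At the transition state, N6-C5 is less advanced than O7-C8. And do the bonds change together or one after the other? Along the path O7-C8 changes before N6-C5. The path has a single stage. Give each bond its own mark: O7-C8 reaches half of its change at 35% of the stretch of the path in which the bonds change, and N6-C5 reaches half of its change at 63% of that stretch.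

Now look again at N6-C5 and O7-C8, past the barrier. At 98% of the stretch of the path in which the bonds change the electronic energy at B3LYP-D3(BJ)/def2-SVP in the gas phase is 1.1 kcal/mol above the minimum at the reactant end of the path, with N6-C5 at 1.57 Å (bond order 0.90), O7-C8 at 2.46 Å (0.02). The point at 98% of that stretch is not the path's end: its energy stands 23.0 kcal/mol above the minimum at the product end of the path. The calculation gives a -21.9 kcal/mol reaction energy in electronic energy between the minima at the two ends of the path at B3LYP-D3(BJ)/def2-SVP in the gas phase.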